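`COC(=O)[C:6]1=[C:4](C(F)F)[C@@H:7]2O[C@H:9]1[CH:8]=[CH:5]2`

Let us start with what is on the board. C6 carries the ester group and C4 carries the difluoromethyl group, and a double bond joins these two carbons. Beside them stand C7 and C9, the two bridgehead carbons, each with one hydrogen, and an oxygen bridges them. C5 and C8 each carry one hydrogen and are joined by the second double bond of the bicycle. C7 binds C4 and C5, while C9 binds C6 and C8. The whole step, with its labels, is `COC(=O)[C:6]1=[C:4](C(F)F)[C@@H:7]2O[C@H:9]1[CH:8]=[CH:5]2>>COC(=O)[c:6]1[c:4](C(F)F)[cH:7]o[cH:9]1.[CH:5]#[CH:8]`.

Now we read the two sides against each other. C7-C5 and C9-C8 break. C7-C4 and C6-C9 gain double-bond character, C5-C8 rises from a double to a triple bond, and C4-C6 drops to a single bond. The oxygen stays bonded to both bridgehead carbons. The drawn product has a ring of five atoms, four carbons and that oxygen, and the second product is the small molecule that leaves. Neither the ester group nor the difluoromethyl group sits on a bond that breaks.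

The step drawn here, read from left to right, is a retro-Diels-Alder loss of an alkyne from a 7-oxanorbornadiene to a furan.

What would we say before any calculation? The forecaster reasoned that two strong sigma bonds would have to lengthen before the aromatic furan pays anything back. The forecaster expected that stretching to set the height of the barrier. It argued that the two substituents should have a small influence on that height. The forecaster thought that trading two carbon-carbon sigma bonds for one extra pi bond in the alkyne would return less energy than forming a conjugated diene would. It judged the alkyne a poor fragment to release even against the gain of the furan; it expected the reaction to end uphill.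

Let us put heights on the board. Unless something else is named, an energy here is an electronic energy at ωB97M-V/def2-TZVP on geometries from B3LYP-D3(BJ)/def2-SVP in the gas phase, and a barrier is counted from the reactant at its lowest located minimum. For this step the calculation has a 41.8 kcal/mol barrier in electronic energy above the reactant at its lowest located minimum at ωB97M-V/def2-TZVP//B3LYP-D3(BJ)/def2-SVP in the gas phase. The blind forecast of 38.0 kcal/mol for the barrier in electronic energy above the reactant at its lowest located minimum at ωB97M-V/def2-TZVP//B3LYP-D3(BJ)/def2-SVP in the gas phase came out 3.8 kcal/mol too low.

Where else can the count begin? We can start it where the path itself starts, and there we write a 41.8 kcal/mol barrier in electronic energy above the minimum at the reactant end of the path at ωB97M-V/def2-TZVP//B3LYP-D3(BJ)/def2-SVP in the gas phase.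

Next we keep the geometries and change only the level. On the geometries optimised at B3LYP-D3(BJ)/def2-SVP, the saddle point's and those of the minima on both sides, the barrier in electronic energy above the reactant at its lowest located minimum in the gas phase comes to 36.9 kcal/mol at B3LYP-D3(BJ)/def2-SVP, 39.4 kcal/mol at B3LYP/6-31G(d), 39.0 kcal/mol at B3LYP-D3(BJ)/6-31G(d), 42.7 kcal/mol at ωB97X-D/def2-TZVP and 41.8 kcal/mol at ωB97M-V/def2-TZVP. Three of these can also be read as shifts against the geometry's own level. For the first of them, in electronic energy in the gas phase, the change from B3LYP-D3(BJ)/def2-SVP to B3LYP/6-31G(d)//B3LYP-D3(BJ)/def2-SVP raises the barrier, counted from the reactant at its lowest located minimum, by 2.5 kcal/mol. For the second, in electronic energy in the gas phase, the change from B3LYP-D3(BJ)/def2-SVP to B3LYP-D3(BJ)/6-31G(d)//B3LYP-D3(BJ)/def2-SVP raises the barrier, counted from the reactant at its lowest located minimum, by 2.0 kcal/mol. And for the third, in electronic energy in the gas phase, the change from B3LYP-D3(BJ)/def2-SVP to ωB97X-D/def2-TZVP//B3LYP-D3(BJ)/def2-SVP raises the barrier, counted from the reactant at its lowest located minimum, by 5.8 kcal/mol.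

The last question is where the step leads. The path has a reaction energy of 12.6 kcal/mol in electronic energy between the minima at the two ends of the path at ωB97M-V/def2-TZVP//B3LYP-D3(BJ)/def2-SVP in the gas phase. The geometry's own level gives a reaction energy of 9.4 kcal/mol in electronic energy between the minima at the two ends of the path at B3LYP-D3(BJ)/def2-SVP in the gas phase. The separated products come with a reaction energy of 16.8 kcal/mol in electronic energy between the separate, relaxed molecules of the two sides at ωB97M-V/def2-TZVP//B3LYP-D3(BJ)/def2-SVP in the gas phase. The blind forecast of 6.0 kcal/mol for the reaction energy in electronic energy between the separate, relaxed molecules of the two sides at ωB97M-V/def2-TZVP//B3LYP-D3(BJ)/def2-SVP in the gas phase came out 10.8 kcal/mol too low.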